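Bonds to make and break, read off the labels in `Fc1ccccc1[C:3]#[N+:6][S-:9].Br[C:4]#[CH:7]>>Fc1ccccc1-[c:3]1[n:6][s:9][cH:7][c:4]1Br`. As drawn, from left to right, this step is a 1,3-dipolar cycloaddition of a nitrile sulfide to an alkyne. The nitrile sulfide is `Fc1ccccc1[C:3]#[N+:6][S-:9]`: C3 is triple-bonded to N6, which carries the formal plus charge, and N6 is bonded to S9, which carries the formal minus charge. C3 also bears an aryl ring with fluorine ortho to the point of attachment. The alkyne is bromoacetylene, `[CH:7]#[C:4]Br`, with bromine on C4 and hydrogen on C7. Two new bonds go in my notes: C3-C4 forms between the aryl-bearing carbon and the bromine-bearing carbon, and S9-C7 forms between sulfur and the hydrogen-bearing carbon. No drawn bond breaks outright. C3-N6 and C4-C7 are both triple in the reactants and are drawn as ring bonds in the product, `Fc1ccccc1-[c:3]1[n:6][s:9][cH:7][c:4]1Br`. That product is an isothiazole, a five-membered ring running S9, N6, C3, C4, C7, and it carries no formal charges. Each barrier stands above the separated molecules; every barrier here is an electronic energy at B3LYP-D3(BJ)/def2-SVP; the geometries are those optimised in the gas phase, and a solvent model enters by single-point energies on them. The barrier of this step is 7.3 kcal/mol in the gas phase, 9.4 kcal/mol in a conductor-like polarizable continuum model of acetonitrile; the shift with the change of medium is +2.1 kcal/mol. Taking the 413 counted steps of the class together, the barrier shifts by a median of +2.5 kcal/mol, in eight of ten steps by +1.9 kcal/mol to +3.8 kcal/mol; this step, itself counted, lies within that span. Turning to a further step of this class, the barrier in the gas phase plus 2.5 kcal/mol serves as the estimate of the one in the conductor-like model of acetonitrile, the margin being 1.3 kcal/mol (so far does the span reach from its median); the margin is on the shift alone, not on how true the continuum model is; more than half of the median shift is margin here (1.3 kcal/mol of 2.5 kcal/mol): the direction carries to a further step, the size much less so. Worked through for this step, 7.3 kcal/mol plus 2.5 kcal/mol equals 9.8 kcal/mol; in the conductor-like model of acetonitrile the calculation finds 9.4 kcal/mol, and that leaves 0.4 kcal/mol, inside the margin; with nothing added the gap would be 2.1 kcal/mol.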